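What sits on the reacting atoms? In `CS(=O)(=O)[C:9]([CH:5]=[CH2:6])=[CH2:3].C[C:7](C)=[CH:4][N+](=O)[O-]>>CS(=O)(=O)[C:9]1=[CH:5][CH2:6][C@H:4]([N+](=O)[O-])[C:7](C)(C)[CH2:3]1` the methylsulfonyl group stands on C9, an inner carbon of the diene, next to the methylene end C3. C5 carries one hydrogen, and C6 is the other methylene end. On the other partner the nitro group stands on C4, and C7 carries two methyl groups.

The step drawn here, read from left to right, is a Diels-Alder reaction.

Which bonds change? C6-C4 and C3-C7 form. C5-C9 rises to a double bond, while C6-C5, C9-C3 and C4-C7 each drop to a single bond. The product holds a ring of six carbons. The transition state is exo, and its reacting atoms form a ring of six atoms.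

What should this step cost? The forecaster reasoned that both partners were electron-poor and that the charge-transfer help of a normal pairing would be missing. It thought that the two methyl groups on C7 would make the approach to C3 harder. A barrier above that of a simple diene with a nitroalkene would be the result.

And what should it release? The forecaster reasoned that trading two pi bonds for two sigma bonds would be strongly downhill. It also thought that the quaternary carbon C7 would give back part of that gain. A clearly exothermic step would remain, though an unexceptional one.

How high is the barrier? Energies are given in electronic energy at ωB97M-V/def2-TZVP//B3LYP-D3(BJ)/def2-SVP in the gas phase and a barrier is counted from the separated molecules, unless something else is named. The calculation finds a 16.5 kcal/mol barrier at ωB97M-V/def2-TZVP//B3LYP-D3(BJ)/def2-SVP in the gas phase, in electronic energy, above the separated molecules. The blind forecast of 22.0 kcal/mol for the barrier in electronic energy above the separated molecules at ωB97M-V/def2-TZVP//B3LYP-D3(BJ)/def2-SVP in the gas phase turned out 5.5 kcal/mol too high.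

What do other levels make of the same structures? With the saddle point and the minima on both sides kept as optimised at B3LYP-D3(BJ)/def2-SVP, the barrier in electronic energy above the separated molecules in the gas phase comes to 8.5 kcal/mol at B3LYP-D3(BJ)/def2-SVP, 22.3 kcal/mol at B3LYP/6-31G(d), 11.6 kcal/mol at M06-2X/6-31G(d), 15.9 kcal/mol at ωB97X-D/6-311+G(d,p) and 16.5 kcal/mol at ωB97M-V/def2-TZVP. Taking the shifts one at a time, set against B3LYP-D3(BJ)/def2-SVP, B3LYP/6-31G(d)//B3LYP-D3(BJ)/def2-SVP raises the barrier, counted from the separated molecules, by 13.8 kcal/mol; both barriers are in electronic energy in the gas phase. Next, set against B3LYP-D3(BJ)/def2-SVP, M06-2X/6-31G(d)//B3LYP-D3(BJ)/def2-SVP raises the barrier, counted from the separated molecules, by 3.1 kcal/mol; both barriers are in electronic energy in the gas phase. The third comparison is this: set against B3LYP-D3(BJ)/def2-SVP, ωB97X-D/6-311+G(d,p)//B3LYP-D3(BJ)/def2-SVP raises the barrier, counted from the separated molecules, by 7.4 kcal/mol; both barriers are in electronic energy in the gas phase.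

Where does the step lead? The path has a reaction energy of -36.4 kcal/mol at B3LYP-D3(BJ)/def2-SVP in the gas phase, in electronic energy, between the minima at the two ends of the path. The step shows a reaction energy of -43.6 kcal/mol at ωB97M-V/def2-TZVP//B3LYP-D3(BJ)/def2-SVP in the gas phase, in electronic energy, between the minima at the two ends of the path. The reaction carries a reaction energy of -52.3 kcal/mol at ωB97M-V/def2-TZVP//B3LYP-D3(BJ)/def2-SVP in the gas phase, in electronic energy, between the separate, relaxed molecules of the two sides. The blind forecast of -30.0 kcal/mol for the reaction energy in electronic energy between the separate, relaxed molecules of the two sides at ωB97M-V/def2-TZVP//B3LYP-D3(BJ)/def2-SVP in the gas phase turned out 22.3 kcal/mol too high.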